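Let us put the step on the board: `COC[C@@H:4]1[CH:6]=[C:3](C)[O:2]1>>COC/[CH:4]=[CH:6]\[C:3](C)=[O:2]`.

Start with the bonds. O2-C4 breaks. O2-C3 rises to a double bond, C6-C4 rises to a double bond, and C3-C6 drops to a single bond. That makes one bond lost and three bonds changing order, and nothing new forms between atoms that were apart. On the left, C4, C6, C3 and O2 make a four-membered ring; C4 carries the methoxymethyl group and C3 carries the methyl group. On the right the ring is gone: O2 is a carbonyl oxygen on C3, and the chain runs through C6 to C4 and on to the methoxymethyl group. The step drawn here, read from left to right, is a four-electron ring opening of a 2H-oxete.

We take the saddle point and the minima on both sides as optimised at B3LYP-D3(BJ)/def2-SVP, and every other level we look at is a single point on those structures. That leaves us some questions for the board. How high is the saddle point above the reactant? What do the other levels give for this same saddle point? How far apart do they stand?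

We fix our convention: the level is B3LYP-D3(BJ)/def2-SVP in the gas phase and the energies are given in electronic energy, unless something else is named; a barrier is counted from the reactant at its lowest located minimum.

Take the barrier. Here the calculation finds a barrier of 27.6 kcal/mol in electronic energy above the reactant at its lowest located minimum at B3LYP-D3(BJ)/def2-SVP in the gas phase. Keeping the basis set and changing the functional, the first single point yields a barrier of 31.5 kcal/mol in electronic energy above the reactant at its lowest located minimum at PBE0-D3(BJ)/def2-SVP//B3LYP-D3(BJ)/def2-SVP in the gas phase. Changing functional and basis set alike, the second single point yields a barrier of 33.9 kcal/mol in electronic energy above the reactant at its lowest located minimum at M06-2X/def2-TZVP//B3LYP-D3(BJ)/def2-SVP in the gas phase.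

What about the two ends of the step, the four-membered ring on the left and the open chain on the right? Between them the calculation places a -27.3 kcal/mol reaction energy in electronic energy between the separate, relaxed molecules of the two sides at B3LYP-D3(BJ)/def2-SVP in the gas phase. The first single point shows a -22.7 kcal/mol reaction energy in electronic energy between the separate, relaxed molecules of the two sides at PBE0-D3(BJ)/def2-SVP//B3LYP-D3(BJ)/def2-SVP in the gas phase. The second single point shows a -24.4 kcal/mol reaction energy in electronic energy between the separate, relaxed molecules of the two sides at M06-2X/def2-TZVP//B3LYP-D3(BJ)/def2-SVP in the gas phase.

Now we set each single point beside the level of the geometry, for this one saddle point. Going from B3LYP-D3(BJ)/def2-SVP to PBE0-D3(BJ)/def2-SVP//B3LYP-D3(BJ)/def2-SVP, in electronic energy in the gas phase, raises the barrier, counted from the reactant at its lowest located minimum, by 3.9 kcal/mol. Next, going from B3LYP-D3(BJ)/def2-SVP to M06-2X/def2-TZVP//B3LYP-D3(BJ)/def2-SVP, in electronic energy in the gas phase, raises the barrier, counted from the reactant at its lowest located minimum, by 6.3 kcal/mol.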